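`C[C:8](=[CH2:5])[C:4](c1ccc(F)cc1)=[N+:7]=[N-:1]`

Notes to self, reading the drawing. The diazo carbon C4 carries a para-fluorophenyl ring and a single bond to C8; C8 carries a methyl group and a double bond to the terminal methylene carbon C5: `C[C:8](=[CH2:5])[C:4](c1ccc(F)cc1)=[N+:7]=[N-:1]>>C[C:8]1=[C:4](c2ccc(F)cc2)[N:7]=[N:1][CH2:5]1`. As drawn, from left to right, this step is a 1,5-electrocyclisation of a vinyldiazo compound to a 3H-pyrazole. The reactant has an open chain of five labelled atoms, C5, C8, C4, N7, N1, with the methylene carbon at one end and the terminal diazo nitrogen at the other. N7 bears the formal plus charge and N1 the formal minus charge. The two chain ends are the atoms that meet: C5-N1 forms, and it is the one new bond between them. C5-C8 drops to a single bond. C8-C4 rises to a double bond, and C4-N7 drops to a single bond. What is new in the product is a five-membered ring with no formal charges. C5 is now its saturated carbon, bonded to both N1 and C8, and N1 is now a ring atom bonded to C5 and N7. The ring's carbon-carbon double bond joins the methyl-bearing C8 to the aryl-bearing C4. Geometries from B3LYP-D3(BJ)/def2-SVP; on them electronic energies in the gas phase, barriers from the reactant at its lowest located minimum. The barrier of this step: 24.1 kcal/mol at B3LYP/def2-SVP; 23.8 kcal/mol at B3LYP-D3(BJ)/def2-SVP; the move, -0.3 kcal/mol. That move has a median of -0.3 kcal/mol in its class (65 steps computed alike) and runs from -0.7 kcal/mol to -0.1 kcal/mol in eight of ten: this step lies inside that span. A small median move, -0.3 kcal/mol: the allowance is what to mind; what carries over to a next step computed alike is the barrier at B3LYP/def2-SVP plus the class's median, with an allowance of 0.4 kcal/mol, as an estimate of the barrier at B3LYP-D3(BJ)/def2-SVP: it held in eight of ten or more of these steps. With nothing added this step's barriers at B3LYP/def2-SVP and at B3LYP-D3(BJ)/def2-SVP lie 0.3 kcal/mol apart; adding the median gives 23.8 kcal/mol and leaves 0.0 kcal/mol: within the allowance. This step does not belong to the 65 steps counted.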